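`CC[N-:6]/[N+:2](C)=[N:8]/C.CS[C:4]#[CH:1]>>CC[N:6]1[N:2](C)[N:8](C)[CH:1]=[C:4]1SC`

`C/[N:8]=[N+:2](\C)[N-:6]C(=O)C(F)(F)F.CS[C:4]#[CH:1]>>CS[C:4]1=[CH:1][N:8](C)[N:2](C)[N:6]1C(=O)C(F)(F)F`

Taken from left to right as drawn, the one reaction is a 1,3-dipolar cycloaddition of an azimine to an alkyne and so is the other.

Same in both: the alkyne partner, with C1 carrying its hydrogen and C4 carrying the methylthio group, and the azimine chain N6, N2, N8, with a methyl group on N2 and another on N8. Left-hand side, in each member: two separate molecules, the azimine and the alkyne. The azimine is drawn with a positive charge on N2 and a negative charge on N6, and N8-N2 is a double bond. C1-C4 is a triple bond. Right-hand side, in each member: one neutral molecule, a five-membered ring made of N6, N2, N8, C1 and C4. Two bonds are new there: N8-C1 and N6-C4. No bond between two atoms is gone. N8-N2 drops to a single bond, and C1-C4 is a double bond in the ring. The formal charges have disappeared as well. The one group that changes sits on N6: an ethyl group in the ethyl member, joined through its methylene carbon, and a trifluoroacetyl group in the trifluoroacetyl member, joined through its carbonyl carbon, which carries the oxygen and the trifluoromethyl group. On both sides of each reaction the group is on N6 itself, an atom whose bonds change: it takes the new bond to C4.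

Which member has the lower, that is the more negative, reaction energy is said only for differences above 1.0 kcal/mol; the four numbers rest on the structures optimised at B3LYP-D3(BJ)/def2-SVP; one definition serves both members: right-hand side less left-hand side, taken between the separate, relaxed molecules of the two sides; what is compared throughout is the electronic reaction energy in the gas phase. The reaction energies at M06-2X/def2-TZVP are -53.6 kcal/mol (the ethyl member) and -57.7 kcal/mol (the trifluoroacetyl member); the two differ by 4.1 kcal/mol, with the trifluoroacetyl member the lower. At ωB97M-V/def2-TZVP, -56.4 kcal/mol is computed as the reaction energy of the ethyl member, -60.6 kcal/mol as that of the trifluoroacetyl member; the trifluoroacetyl member's reaction energy is the lower of the two, by 4.2 kcal/mol. The difference, the trifluoroacetyl member's reaction energy less the ethyl member's, is what a formal exchange would cost or give: the trifluoroacetyl member's reaction forwards together with the ethyl member's backwards. The shifts from M06-2X/def2-TZVP to ωB97M-V/def2-TZVP are -2.8 kcal/mol (the ethyl member) and -2.9 kcal/mol (the trifluoroacetyl member); with its sign, the difference is -4.1 kcal/mol before and -4.2 kcal/mol after the change, 0.1 kcal/mol apart. For this class the count runs over 570 pairs, which draw on 377 reactions: this change of level shifts a reaction energy by 2.8 kcal/mol and the difference within a pair by 0.3 kcal/mol, median sizes; in eight pairs out of ten the difference changes by at most 0.7 kcal/mol; a lower member is named at M06-2X/def2-TZVP in 473 pairs; at ωB97M-V/def2-TZVP that member stays lower in 444, gives way in none, and the call is too close in 29; this pair is part of that count. If the pair is a new one of this class, carry the difference at M06-2X/def2-TZVP over unchanged; eight times out of ten the difference at ωB97M-V/def2-TZVP lies within 0.7 kcal/mol of that; the ranking is kept in 444 of 473 ranked pairs; single reaction energies are shifted at least twice as much, 2.8 kcal/mol against 0.3 kcal/mol in the median; what is measured is the change of level, not the error of either level. The rule, applied to this pair, misses by 0.1 kcal/mol, within the 0.7 kcal/mol allowed; the ranking is the same both times: the trifluoroacetyl member lies lower at M06-2X/def2-TZVP and at ωB97M-V/def2-TZVP.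

How often such an estimate holds was counted on some computed cases of the class; for further cases it may hold less often.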